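`CO[CH:2]=[C:6]=O.CC(C)[CH:4]=[C:8]=O`

A methoxy group sits on C2 of `CO[CH:2]=[C:6]=O`, attached through its oxygen, and an isopropyl group sits on C4 of `CC(C)[CH:4]=[C:8]=O`, attached through its branching carbon. Each of these two carbons also carries one hydrogen and stands in a carbon-carbon double bond to its neighbour: C2 to C6 in one molecule, C4 to C8 in the other. C6 and C8 carry no hydrogen and no alkyl or alkoxy group; each has a doubly bonded oxygen beside its double bond to carbon. The reaction as drawn is `CO[CH:2]=[C:6]=O.CC(C)[CH:4]=[C:8]=O>>CO[C@@H:2]1[C:6](=O)[C@H:4](C(C)C)[C:8]1=O`. The step drawn here, read from left to right, is a [2+2] cycloaddition of two ketenes to a cyclobutane-1,3-dione. The pairing of the atoms is crossed: each new bond joins the substituted carbon of one molecule to the oxygen-bearing carbon of the other. Two bonds form, C2-C8 and C6-C4. C2-C6 drops to a single bond, and C4-C8 drops to a single bond. No bond breaks, and every atom of both reactants stays in the one product. The methoxy group and the isopropyl group keep their own bonds unchanged. New in the product is a four-membered carbon ring, running from C2 through C6, C4 and C8 and back to C2, with C2 and C4 facing each other across it. C6 and C8 are now ketone carbons, each bonded to its oxygen and to both C2 and C4. C2 now bears the methoxy group and one hydrogen, C4 the isopropyl group and one hydrogen, and both are drawn as stereocentres. Electronic energies in the gas phase, barriers from the separated molecules; both levels on geometries from B3LYP-D3(BJ)/def2-SVP. Between B3LYP-D3(BJ)/def2-SVP and B3LYP-D3(BJ)/def2-TZVP this step's barrier moves by +2.4 kcal/mol: from 9.3 kcal/mol to 11.7 kcal/mol. Its class, 99 steps computed alike, has a median of +3.0 kcal/mol for that change, with eight of ten from +1.7 kcal/mol to +4.0 kcal/mol: this step lies inside that span. The barrier at B3LYP-D3(BJ)/def2-SVP with the class's median added came within 1.3 kcal/mol of the barrier at B3LYP-D3(BJ)/def2-TZVP in eight of ten or more of these steps: allow for as much on a next step of the class. For this step too the sum came within the allowance: 12.3 kcal/mol, 0.6 kcal/mol from its barrier at B3LYP-D3(BJ)/def2-TZVP.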